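The benzene ring, its substituents and every bond stay the same on both sides of this step. Here is the molecule: `C(c1ccccc1)Oc1cc(C(O)=O)[cH:5][c:7](c1C(=O)c1ccccc1)[NH:6][C:4]([CH2:8][CH3:3])=[O:2]`. What happens here is a rotation around the bond from carbon to nitrogen in an N-aryl amide. I start by reading the labels. N6 carries H6 and the ring carbon C7, and it joins the carbonyl carbon C4. C4 holds O2 and C8, and C8 leads to the methyl carbon C3, which makes an ethyl group. On the ring, C7 sits between C5, which bears a hydrogen, and the carbon bearing the benzoyl group. A benzyloxy group lies next to that benzoyl group, and a carboxylic acid lies beyond C5. Behind structures and energies stands OrbMol v2 (a neural network potential). Now I list what the drawing leaves open. Which group sits beside O2 at each end? What does the turning bond do on the way up? Does N6 fold as it turns? Do the ethyl group and the ring join in? What does the passage cost?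

I take the shape first. C7 and H6 trade places: C7 is on the side of O2 at the outset, H6 at the finish. The dihedral angle O2-C4-N6-C7 moves from about 0° at the outset to -78° at the top and to about 180° at the finish. The torsion angle O2-C4-N6-H6 passes from about 175° through 73° at the top to about 15°. At the top both groups on N6 lean toward O2, one on each face of the carbonyl plane. C4-N6 runs from 1.38 Å through 1.44 Å at the top to 1.38 Å. The sum of the three bond angles at N6 reads about 355° at the top, against 360° at the outset and 359° at the finish. I look at the neighbours next. C4-C8 goes from 1.52 Å at the outset to 1.50 Å at the top and to 1.51 Å at the finish. The group joined through C8-C4 turns as well. The torsion angle C3-C8-C4-O2 reads 5° at the top, against about -25° at the outset and about 65° at the finish. The group joined through N6-C7 turns as well. The twist about N6-C7 (zero when flat) moves from about 20° through about 25° at the top to about 50°. OrbMol v2 was fitted to ωB97M-V/def2-TZVPD. That settles the shape, and I turn to the energies. Barriers count from the starting form, in gas-phase electronic energy, if nothing else is said. The passage takes a climb of 15.4 kcal/mol in electronic energy to the saddle point, and I set beside it a barrier of 14.6 kcal/mol in free energy (298 K, one atmosphere, low modes treated after Grimme). The path was traced from a single initial conformer. The end lies 7.3 kcal/mol above the start in electronic energy. In free energy at 298 K the end lies at 6.8 kcal/mol against the start. I also note a return barrier of 8.1 kcal/mol in electronic energy. Just one of the two paths over the top was followed.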